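`C[CH:6]=[CH2:8].[H]/[N:2]=[NH+:9]/[O-:4]`

Before any energy is trusted, the atoms have to be counted. The reacting atoms close a ring of five: C6 and C8 from the alkene, and N2, N9 and O4 from the three-atom partner. The alkene is `C[CH:6]=[CH2:8]`, with a methyl group on C6 and a methylene end at C8. Its partner is `[H]/[N:2]=[NH+:9]/[O-:4]`, a chain in which N9 stands in the middle, drawn with a positive formal charge, and O4 at one end, drawn with a negative one. The product `C[CH:6]1[O:4][NH:9][NH:2][CH2:8]1` is a saturated ring in which every ring bond is drawn single.

What must happen can be read from these drawings. C8-N2 forms and C6-O4 forms. C6-C8 drops to a single bond, and N9-N2 drops to a single bond as well. The ring then runs from C6 through O4, N9, N2 and C8 back to C6, and the methyl group ends up next to the oxygen.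

The drawings leave several things open. How many stages does the path have? Where along the bond changes does the transition state stand? How long are the two new bonds there, and how high is the energy at that place?

Two conventions are needed, or the numbers mean nothing. On the bonding measures, the charges are IAO charges and the bond orders are of Wiberg's kind, in the IAO basis. On the energies, the level is B3LYP-D3(BJ)/def2-SVP in the gas phase and the energies are given in electronic energy, unless something else is named; a barrier is counted from the complex of the two partners.

The number of stages comes ahead of everything else, and the computed answer is that the path has a single stage. There is then one summit to locate, and the path can be walked from the reactant end.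

What has to be known near the start of the stretch is where the four end atoms stand and what the energy is there. In the calculation, at 4% of the stretch of the path in which the bonds change the electronic energy at B3LYP-D3(BJ)/def2-SVP in the gas phase is 10.6 kcal/mol above the complex of the two partners, with C8-N2 at 2.56 Å (bond order 0.07), C6-O4 at 2.50 Å (0.06).

The next thing to look for is the summit itself. On its place, the transition state comes at 54% of the stretch of the path in which the bonds change. Where does that put it among the bond changes? Judged by how far the bond changes have come, the transition state is central.

Now the two forming bonds at that point deserve a look, each with its length and its bond order. The optimised saddle point is the place where at 54% of the stretch of the path in which the bonds change the electronic energy at B3LYP-D3(BJ)/def2-SVP in the gas phase is 25.0 kcal/mol above the complex of the two partners, with C8-N2 at 2.01 Å (bond order 0.50), C6-O4 at 2.02 Å (0.41).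

A sceptic also wants to know where each new bond passes its own midpoint. For the carbon-nitrogen contact, C8-N2 reaches half of its change at 55% of the stretch of the path in which the bonds change. For the carbon-oxygen contact, C6-O4 reaches half of its change at 59% of that stretch.

That leaves the height of the climb. The path has a barrier in electronic energy above the complex of the two partners at B3LYP-D3(BJ)/def2-SVP in the gas phase that comes to 25.0 kcal/mol. How does one functional's word stand against another's? On the same geometries, the second method yields a barrier in electronic energy above the complex of the two partners at ωB97M-V/def2-TZVP//B3LYP-D3(BJ)/def2-SVP in the gas phase that comes to 28.3 kcal/mol.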